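`C[C:1](C)([O:6]O)[C:2](N)=[O:9]`

Let us put the bonds on the board. C2-O6 forms and C1-O9 forms, while C1-O6 breaks. The carbonyl bond C2-O9 drops to a single bond. We start from `C[C:1](C)([O:6]O)[C:2](N)=[O:9]` and we end at `C[C:1]1(C)[O:9][C@:2]1(N)[O:6]O`.

Read off the drawing what that means. C1 carries two methyl groups and the hydroperoxy oxygen O6. Its neighbour C2 is the amide carbon, with the amino group and the carbonyl oxygen O9. In the product the two oxygens have changed places: O6 and its hydroxyl end now stand on C2, and O9 bridges C1 and C2, so the drawn product holds a ring of three atoms. At the saddle point the reacting atoms C1, C2, O6 and O9 form a ring of four atoms.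

The saddle point and the minima on both sides of it were optimised at B3LYP-D3(BJ)/def2-SVP, and each of the other levels is a single point on those structures. What is open, then? How high is this barrier, and how far does the number differ when we go from the geometry's own level to each of the others?

Before any energy goes on the board we fix our convention: unless something else is named, an energy here is an electronic energy at B3LYP-D3(BJ)/def2-SVP in the gas phase, and a barrier is counted from the minimum at the reactant end of the path.

We take the shifts now, one level after another, beginning with the same functional minus its dispersion term. Set against B3LYP-D3(BJ)/def2-SVP, B3LYP/def2-SVP//B3LYP-D3(BJ)/def2-SVP moves the barrier, counted from the minimum at the reactant end of the path, by 0.3 kcal/mol, which counts as about the same, both in electronic energy in the gas phase. Next comes the triple-zeta pair. Set against B3LYP-D3(BJ)/def2-SVP, M06-2X/def2-TZVP//B3LYP-D3(BJ)/def2-SVP raises the barrier, counted from the minimum at the reactant end of the path, by 5.7 kcal/mol, both in electronic energy in the gas phase. And for the remaining level, set against B3LYP-D3(BJ)/def2-SVP, ωB97M-V/def2-TZVP//B3LYP-D3(BJ)/def2-SVP raises the barrier, counted from the minimum at the reactant end of the path, by 2.5 kcal/mol, both in electronic energy in the gas phase.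

Now the barriers themselves, in the same order of levels. At the geometry's own level the calculation finds a 69.2 kcal/mol barrier in electronic energy above the minimum at the reactant end of the path at B3LYP-D3(BJ)/def2-SVP in the gas phase. The next entry on our board is a 69.0 kcal/mol barrier in electronic energy above the minimum at the reactant end of the path at B3LYP/def2-SVP//B3LYP-D3(BJ)/def2-SVP in the gas phase. Below it we write a 75.0 kcal/mol barrier in electronic energy above the minimum at the reactant end of the path at M06-2X/def2-TZVP//B3LYP-D3(BJ)/def2-SVP in the gas phase. The column of barriers closes with a 71.7 kcal/mol barrier in electronic energy above the minimum at the reactant end of the path at ωB97M-V/def2-TZVP//B3LYP-D3(BJ)/def2-SVP in the gas phase.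

What about the two ends of the path, reactant minimum against product minimum? With the optimised structures as they are, we get a reaction energy of 36.4 kcal/mol in electronic energy between the minima at the two ends of the path at B3LYP-D3(BJ)/def2-SVP in the gas phase. Beside it stands a reaction energy of 35.3 kcal/mol in electronic energy between the minima at the two ends of the path at B3LYP/def2-SVP//B3LYP-D3(BJ)/def2-SVP in the gas phase. The computed value for the third level is a reaction energy of 33.2 kcal/mol in electronic energy between the minima at the two ends of the path at M06-2X/def2-TZVP//B3LYP-D3(BJ)/def2-SVP in the gas phase. Our closing entry is a reaction energy of 34.2 kcal/mol in electronic energy between the minima at the two ends of the path at ωB97M-V/def2-TZVP//B3LYP-D3(BJ)/def2-SVP in the gas phase.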